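I start from the drawing, the same one the forecaster had: `N#Cc1cccc([N:2]=[N+:1]=[N-:3])c1.c1cc([C:7]#[CH:4])co1>>N#Cc1cccc(-[n:2]2[n:1][n:3][c:7](-c3ccoc3)[cH:4]2)c1`. The forecaster reasoned that the cyano group on the benzene ring would pull electron density out of the azide. It thought that the furan ring on the alkyne would give a little back. That pairing should help a little, and only a little. I note it and go on.

The step drawn here, read from left to right, is a 1,3-dipolar cycloaddition of an azide to an alkyne.

I fix the names before anything else. Partner A is `N#Cc1cccc([N:2]=[N+:1]=[N-:3])c1`, which bears N1, N2 and N3, and partner B is `[CH:4]#[C:7]c1ccoc1`, which bears C4 and C7.

Now I read the atoms one by one. On partner A, N2 carries the benzene ring, N1 stands in the middle of the azide and N3 is the open end. The cyano group sits meta to the azide. On partner B, C4 is the terminal carbon with its hydrogen and C7 carries the furan ring. Two bonds must form, N2-C4 and N3-C7. The product holds a five-membered ring of three nitrogens and two carbons. That is all I can read off the drawing, so I go back to the reasoning.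

How high is the climb? The forecaster reasoned that the linear alkyne and the azide would both have to distort toward the ring. It also thought that bringing two molecules together would carry a large entropic penalty. The forecaster inferred one figure for the barrier from these costs.

What about the two forming bonds? The forecaster expected them to differ in length. It reasoned that N2 and C4 should be the more advanced pair. It expected N3-C7 to lag and to stay the longer of the two.

And the look of the saddle point? The forecaster reasoned that both forming bonds would still be well beyond their final lengths. It pictured an alkyne bent only partway and a ring still unformed. It concluded that the transition state would lie early.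

That is the whole forecast. Now I turn to the calculation, and I take one question at a time. The setting, unless another is named: free energy (low modes after Grimme, 1 M), ωB97M-V/def2-TZVP//B3LYP-D3(BJ)/def2-SVP, the gas phase, with a barrier measured from the separated molecules.

I begin with the cost of distorting the partners, the first item on my list. For partner A the calculation gives an electronic distortion energy of partner A of 18.5 kcal/mol at B3LYP-D3(BJ)/def2-SVP in the gas phase. Partner B comes with an electronic distortion energy of partner B of 8.6 kcal/mol at B3LYP-D3(BJ)/def2-SVP in the gas phase. Against these two costs stands an electronic interaction energy of -13.1 kcal/mol between the two distorted partners at the transition state at B3LYP-D3(BJ)/def2-SVP in the gas phase. The 18.5 kcal/mol of electronic energy to distort partner A, the 8.6 kcal/mol of electronic energy to distort partner B and the electronic interaction energy of -13.1 kcal/mol between them add up to the barrier of 14.0 kcal/mol in electronic energy above the separated molecules at B3LYP-D3(BJ)/def2-SVP in the gas phase.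

Now I want the number for the full climb. The calculation arrives at a barrier that comes to 32.0 kcal/mol in free energy (low modes after Grimme, 1 M) above the separated molecules at ωB97M-V/def2-TZVP//B3LYP-D3(BJ)/def2-SVP in the gas phase. The blind forecast of 27.0 kcal/mol for the barrier in free energy (low modes after Grimme, 1 M) above the separated molecules at ωB97M-V/def2-TZVP//B3LYP-D3(BJ)/def2-SVP in the gas phase was 5.0 kcal/mol too low.

I also look across to the other side of the step. Beyond the saddle point stands a -54.4 kcal/mol reaction energy in free energy (low modes after Grimme, 1 M) between the separate, relaxed molecules of the two sides at ωB97M-V/def2-TZVP//B3LYP-D3(BJ)/def2-SVP in the gas phase.

Next I ask which pair of frontier orbitals lies closer. The gap from the HOMO of partner A to the LUMO of partner B at B3LYP-D3(BJ)/def2-SVP, 6.4 eV, is larger than the gap from the HOMO of partner B to the LUMO of partner A at B3LYP-D3(BJ)/def2-SVP, 4.5 eV.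

Now the geometry of the saddle point, one bond at a time. The optimised structure has N2-C4 at 2.20 Å at the transition state. The forecast of 2.15 Å for N2-C4 was 0.05 Å too short, which counts as a hit.

On to the second forming bond. Here the structure has N3-C7 at 2.18 Å. The forecast of 2.35 Å for N3-C7 was 0.17 Å too long.

I need the end point for scale. The closed ring has N2-C4 at 1.37 Å at the product end of the path and N3-C7 at 1.37 Å.

Lengths alone leave one question open: how far have the bonds come? For that I need bond orders and charges. The charges are IAO charges and the bond orders are of Wiberg's kind, in the IAO basis, at B3LYP-D3(BJ)/def2-SVP.

I take the charge first. Partner B has given up 0.04 e of charge at the transition state, and partner A has taken up 0.04 e of charge at the transition state.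

Then the forming bonds. The saddle point carries an N2-C4 bond order of 0.27 at the transition state and an N3-C7 bond order of 0.29. Two bonds inside the partners stand at an N1-N3 bond order of 2.13 and a C4-C7 bond order of 2.46.

I put the forming bonds on a common scale. The two forming bonds have made 22% of their change in bond order on average. Beside that I note a synchronicity of 0.98 at the transition state. N3-C7 and N2-C4 are about equally far along at the transition state.

One item remains on my list, the position of the saddle point. The blind forecast that the transition state would be early holds: the transition state is early.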